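Notes to self, starting at the reactant end of the path, where nothing has changed yet and the two molecules are still separate: `CC(C)O[C:7](=[O:6])[CH:8]=[C:2]=[O:4].FC(F)(F)[C:9]#[CH:3]>>CC(C)O[c:7]1[o:6][cH:3][c:9](C(F)(F)F)[c:2](=[O:4])[cH:8]1`. As drawn, from left to right, this step is a [4+2] cycloaddition of an alpha-oxoketene with an alkyne to a 4H-pyran-4-one.

Take the ketene side, `CC(C)O[C:7](=[O:6])[CH:8]=[C:2]=[O:4]`. C2 is the ketene carbon, with a double bond to O4 and a double bond to C8. C8 carries one hydrogen and is joined by a single bond to C7. C7 is the ester carbon: it has a double bond to O6 and a single bond to the oxygen of the isopropoxy group. Read along the chain O6, C7, C8, C2 and there are the four atoms of the cycloaddition: two double bonds joined by the single bond C7-C8, with O4 attached to C2 by a double bond of its own.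

The other molecule, `FC(F)(F)[C:9]#[CH:3]`, supplies the two remaining atoms. It is an alkyne with a triple bond between C3 and C9. C3 carries a hydrogen, and C9 carries the trifluoromethyl group.

Now the bond changes. Two bonds form, and none breaks as drawn. O6-C3 forms: the carbonyl oxygen of the ester joins the alkyne carbon that bears the hydrogen. C2-C9 forms: the ketene carbon joins the alkyne carbon that bears the trifluoromethyl group. O6-C7 drops to a single bond. C7-C8 rises to a double bond. C8-C2 drops to a single bond. C3-C9 goes from a triple bond to a double bond. O4 stays on C2, drawn with a double bond on both sides of the arrow.

The product is `CC(C)O[c:7]1[o:6][cH:3][c:9](C(F)(F)F)[c:2](=[O:4])[cH:8]1`. As drawn, it contains a six-membered ring. Going round it: O6, C3, C9, C2, C8, C7, and back to O6. Each ring position has its own neighbours. C7 bears the isopropoxy group and is bonded to the ring oxygen O6, so it carries two oxygens. C3, on the other side of O6, bears its hydrogen. C9 bears the trifluoromethyl group and is bonded to the carbonyl carbon C2. C8 bears its hydrogen and lies between C2 and C7.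

A bond's progress is the share made of its change in Wiberg bond order from end to end of the path; the energies, electronic, in the gas phase, at B3LYP-D3(BJ)/def2-SVP, count from the complex of the two partners. 22.6 kcal/mol is the barrier, -47.3 kcal/mol the reaction energy. The saddle point in numbers: O6-C3 2.06 Å (bond order 0.25) and C2-C9 2.20 Å (bond order 0.26). There the two forming bonds have come 24% of their way on the mean; in its class, 244 steps computed alike, the median is 24% and eight of ten lie between 15% and 27%: this step lies inside that span. Up to a reaction energy of -58.4 kcal/mol, their median, these steps make up the more downhill half, with saddle points at a median of 23%; the other half at 25%: in this class the bonds have come less far at the saddle points of the more downhill steps; this step is of the less downhill half. Three classes, computed alike and ordered by their median reaction energies, each with that median and, behind it, the median of how far the bonds have come at its saddle points: this step's own class, 244 steps: -58.4 kcal/mol, 24%; 96 steps of the kind a [2,3]-sigmatropic rearrangement of an allylic sulfoxide or selenoxide (the Mislow-Evans type): -10.2 kcal/mol, 45%; 51 steps of the kind a ring opening of an aziridine to an azomethine ylide: -1.2 kcal/mol, 58%. Of every 100 steps of this step's class 0 have the bond in O6-C3's place further along at the saddle point, 67 the one in C2-C9's place, and in 33 the two are level or no call can be made; in this step the two are level. On a next step of this step's class allow for 9 points to either side of the class's median: eight of ten or more of its steps lie within that; less far the more downhill that next step is. At the more reliable ωB97M-V/def2-TZVP the median reaction energy for the [2,3]-sigmatropic rearrangement of an allylic sulfoxide or selenoxide would be about -1 kcal/mol in place of -10.2 kcal/mol. At ωB97M-V/def2-TZVP the median reaction energy for the ring opening of an aziridine to an azomethine ylide would be about +7 kcal/mol in place of -1.2 kcal/mol, so over half of the steps counted for it are uphill, not downhill. In solution an allylic sulfoxide is as a rule more stable than its sulfenate, so that rearrangement usually runs slightly uphill.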